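`C=C/[CH:7]=[N+:6](/C)[CH2-:9].CCOC[C:4]#[CH:8]`

Let us start at the board with what the drawing gives us. The left-hand molecule has a chain of three atoms, C7, N6 and C9. C7 carries a vinyl group and one hydrogen, and it is double-bonded to N6. N6 carries a methyl group and a formal positive charge. C9 is a methylene end with a formal negative charge. The second molecule has a triple bond between C4 and C8. C8 holds one hydrogen, and C4 holds a methylene group that leads through an oxygen to an ethyl group.

We write the reaction out in full: `C=C/[CH:7]=[N+:6](/C)[CH2-:9].CCOC[C:4]#[CH:8]>>C=C[C@@H:7]1[N:6](C)[CH2:9][C:4](COCC)=[CH:8]1`.

The step drawn here, read from left to right, is a 1,3-dipolar cycloaddition of an azomethine ylide to an alkyne.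

Now we read the two sides against each other. C7 and C9 are the ends of the chain, and C8 and C4 are the ends of the triple bond. Two bonds form, C7-C8 and C9-C4. C7-N6 drops to a single bond. C8-C4 is drawn triple on the left and double on the right, and N6-C9 is drawn single on both sides. On the right we see a ring of five members, one of them nitrogen. C7 is now a stereocentre and still bears the vinyl group, N6 keeps its methyl group, and C4 keeps its side chain with the oxygen.

We agree on our terms: energies are given in electronic energy at B3LYP-D3(BJ)/def2-SVP in the gas phase and a barrier is counted from the complex of the two partners, unless something else is named. For the bonds, the charges are IAO charges and the bond orders are of Wiberg's kind, in the IAO basis.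

We put our eyes on the pair C7 and C8 and on the pair C9 and C4.

At 1% of the stretch of the path in which the bonds change, the electronic energy at B3LYP-D3(BJ)/def2-SVP in the gas phase is 1.9 kcal/mol above the complex of the two partners, with C7-C8 at 2.77 Å (bond order 0.07), C9-C4 at 2.74 Å (0.08).

The path runs in one stage.

Where does the transition state lie?

On this path, 28% of the stretch of the path in which the bonds change lies before the transition state.

How far have the two forming bonds come there?

Early or late is judged here by the bond orders: on average the two forming bonds have come 20% of their way at the transition state (early under 40%, late over 60%), which makes it early; the place on the way, in per cent of the stretch, is a second measure.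

How high does that transition state stand?

The calculation gives a 4.2 kcal/mol barrier in electronic energy above the complex of the two partners at B3LYP-D3(BJ)/def2-SVP in the gas phase. Beside it stands a 4.9 kcal/mol barrier in electronic energy above the complex of the two partners at ωB97M-V/def2-TZVP//B3LYP-D3(BJ)/def2-SVP in the gas phase.

We return to C7-C8 and C9-C4, now on the product side of the transition state.

At 49% of the stretch of the path in which the bonds change, the electronic energy at B3LYP-D3(BJ)/def2-SVP in the gas phase is 1.9 kcal/mol below the complex of the two partners, with C7-C8 at 2.25 Å (bond order 0.46), C9-C4 at 2.11 Å (0.53).

The path goes on beyond the point at 49% of that stretch: the energy there is still 70.4 kcal/mol above the minimum at the product end of the path.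

The step comes out with a reaction energy of -72.3 kcal/mol in electronic energy between the minima at the two ends of the path at B3LYP-D3(BJ)/def2-SVP in the gas phase.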